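`CC(=O)/[CH:4]=[N+:3](\C)[CH2-:6].FC(F)(F)[CH:2]=[CH2:1]>>CC(=O)[C@H:4]1[N:3](C)[CH2:6][CH2:1][C@@H:2]1C(F)(F)F`

`CC(=O)/[CH:4]=[N+:3](\C)[CH2-:6].C[CH:2]=[CH2:1]>>CC(=O)[C@@H:4]1[N:3](C)[CH2:6][CH2:1][C@H:2]1C`

The two reactions shown share their class: either one, taken from left to right as drawn, is a 1,3-dipolar cycloaddition of an azomethine ylide to an alkene.

The single change between the two reactions stands on C2 of the alkene: the trifluoromethyl member carries a trifluoromethyl group there, the methyl member a methyl group. On the left-hand side of either member stand two separate molecules. One is the azomethine ylide, in which N3 bears a formal positive charge and is double-bonded to C4, while C6 is a methylene end with a formal negative charge; C4 carries an acetyl group and N3 a methyl group. The other is the alkene, with the double bond C2-C1. On the right-hand side stands one molecule with no formal charges, and it contains a five-membered ring. The ring runs through C4, N3, C6, C1 and C2. Two bonds form, the same in both members: C4-C2 and C6-C1. The alkene's C2-C1 drops to a single bond, and the carbon-nitrogen double bond of the ylide is a single bond on the right-hand side; no atoms bonded on the left-hand side come apart. The changed group sits on C2, an atom whose bonds change, on both sides: on an alkene carbon on the left-hand side, on a ring carbon bonded to C4 on the right-hand side.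

Either member's reaction energy is a difference between the separate, relaxed molecules of the two sides: right-hand side less left-hand side; lower means further towards the negative; at 1.0 kcal/mol or less apart, two reaction energies are too close to call; the four numbers rest on the structures optimised at B3LYP-D3(BJ)/def2-SVP, on which the harmonic frequencies are computed at the same level; only the kind of energy changes; level and medium stay B3LYP-D3(BJ)/def2-SVP and the gas phase; the conditions behind a free energy are an ideal gas at 1 atm for each molecule, and 298.15 K; two molecules end as one in both reactions: translation and rotation are given up for vibration, a loss of entropy that the free energy counts and the electronic energy does not. The trifluoromethyl member's reaction energy in electronic energy amounts to -57.1 kcal/mol, the methyl member's to -53.7 kcal/mol; the difference comes to 3.4 kcal/mol, and the lower value belongs to the trifluoromethyl member. For the reaction energy in free energy the calculation returns -38.7 kcal/mol for the trifluoromethyl member and -35.7 kcal/mol for the methyl member; the trifluoromethyl member's reaction energy is the lower of the two, by 3.0 kcal/mol. The methyl member's reaction energy less the trifluoromethyl member's equals the energy of an exchange on paper, in which the methyl member's reaction runs forwards and the trifluoromethyl member's backwards. On going from electronic energy to free energy the reaction energy of the trifluoromethyl member shifts by +18.4 kcal/mol, the one of the methyl member by +18.0 kcal/mol; with its sign, the difference is +3.4 kcal/mol before and +3.0 kcal/mol after the change, 0.4 kcal/mol apart. For this class the count runs over 381 pairs, which draw on 354 reactions: 0.5 kcal/mol is the median size of a difference's change, 18.6 kcal/mol that of a reaction energy's shift; in eight pairs out of ten the change is 1.0 kcal/mol or less; a lower member can be named in electronic energy in 298 pairs: in free energy the same member is lower in 278, the other in none, and the call is too close in 20; that count includes this pair. For one more pair from the class, estimate the difference in free energy by the one in electronic energy; eight times out of ten the two lie within 1.0 kcal/mol; the lower member stays the lower in 278 of 298 pairs that can be ranked; for a single reaction energy the median shift is 18.6 kcal/mol, two times the difference's 0.5 kcal/mol or more; the counts compare one setting with the other and give no verdict on the harmonic treatment. For this pair the rule is off by 0.4 kcal/mol, a miss within the 1.0 kcal/mol that covers eight pairs in ten; the trifluoromethyl member stays the lower member, in electronic energy and in free energy.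

How often such an estimate holds was counted on some computed cases of the class; for further cases it may hold less often.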